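A pyridine ring forms the centre of compound P, `c1(ccccc1)Oc1ccc(cc1)Oc1nc(ccc1C(=O)N)N1C[C@@H:7]2[N:3]([C@@H:2](C2)C1)[C:6]([CH:5]=[CH2:4])=[O:1]`. It bears a primary carboxamide, and next to that group an ether oxygen leads to a benzene ring, whose opposite position carries a phenoxy group. The carbon on the other side of the pyridine nitrogen bonds to the amine nitrogen of a bridged bicyclic diamine, in which N3 spans a piperidine ring across C2 and C7, completing an azetidine ring with a methylene carbon. In compound Q, `C(O)(=O)C[C@@H:14]1[N:11]([CH2:9]Cc2ccccc21)[C:13]([c:8]1c2c(cccc2)[nH]c([cH:10]1)=O)=[O:12]`, a benzene ring is fused to a nitrogen ring to give a tetrahydroisoquinoline, in which N11 bonds to the methylene C9 and to the methine C14. C14 also bonds to the benzene ring and carries an acetic acid side chain. A further fused system, a quinolinone, joins a benzene ring to a lactam ring; C10 stands next to the lactam carbonyl, and C8, next to C10, bonds to the carbonyl carbon C13.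

Each shows a rotation around the carbon-nitrogen bond in a tertiary amide. In each molecule the carbonyl carbon bonds to an oxygen, to a ring nitrogen and to a carbon outside that ring, and a ring carbon stands on either side of the nitrogen. The energies and geometries come from a neural network potential, OrbMol v2. N3 lies in the azetidine ring between the bridgehead methines C2 and C7, whereas N11 lies between a methylene and a substituted methine. C6 carries a vinyl group through C5, and C13 carries the quinolinone through C8. These molecules differ in more than the groups next to the axis.

The side of O1 of compound P is held by C7 in the first minimum and by C2 in the second minimum. At the transition state C7 and C2 of compound P straddle the carbonyl plane and lean toward O1. The dihedral angle O1-C6-N3-C2 of compound P moves from about 140° through 50° at the saddle to about -20°, and the torsion O1-C6-N3-C7 of compound P goes from about 25° in the first minimum to -57° in the transition state and to about -145° in the second minimum. C6-N3 of compound P is 1.38 Å in the first minimum, 1.43 Å in the transition structure and 1.37 Å in the second minimum, and in the first minimum the angle sum at N3 of compound P is 338°, at the transition state about 330°, in the second minimum 342°. The group joined through C5-C6 of compound P turns as well: the tilt about C5-C6, counted from flat, of compound P is about 35° in the first minimum, about 0° at the transition state and about 35° in the second minimum. At the transition state C6-C5 of compound P comes to 1.48 Å; it is 1.49 Å in the first minimum and 1.49 Å in the second minimum. Numbers mean gas-phase electronic energy, counted from the starting minimum. The rotation requires a climb of 13.3 kcal/mol to the saddle point for compound P. Each barrier comes from one starting conformer only. The end minus the start of compound P comes to 0.0 kcal/mol, and the two count as level.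

The account of the other amide follows the same order. C9 and C14 of compound Q trade places: C9 is on the side of O12 in the first minimum, C14 in the second minimum. At the saddle point C9 and C14 of compound Q straddle the carbonyl plane and lean toward O12. At the transition state the torsion angle O12-C13-N11-C9 of compound Q comes to 68°; it is about 5° in the first minimum and about 160° in the second minimum, and the torsion angle O12-C13-N11-C14 of compound Q goes from about 175° in the first minimum to -64° at the saddle point and to about 0° in the second minimum. C13-N11 of compound Q goes from 1.36 Å in the first minimum to 1.43 Å at the transition state and to 1.36 Å in the second minimum, and in the first minimum the sum of the three bond angles at N11 of compound Q is 360°, at the transition state about 340°, in the second minimum 358°. A turn about C13-C8 of compound Q comes with the motion: at the saddle point the departure from flat about C13-C8 of compound Q comes to about 15°; it is about 80° in the first minimum and about 65° in the second minimum. C13-C8 of compound Q is 1.51 Å at all three points. The rotation here requires a climb of 18.5 kcal/mol to the saddle point for compound Q and leaves a barrier of 16.9 kcal/mol for the way back of compound Q. The second minimum of compound Q sits 1.6 kcal/mol above the first.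

Each molecule has one computed transition state here, and more may exist. All figures in this paragraph come from the same procedure. OrbMol v2 aims to copy ωB97M-V in def2-TZVPD. Set side by side, the amides give the following comparison. Compound P passes over a barrier 5.2 kcal/mol lower than that of compound Q.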